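Start with the groups at the reacting atoms in `C[CH:4]([N:7](N)[N:2]=O)[CH3:5]>>C/[CH:4]=[N:7]\N.O=[N:2][CH3:5]`: N7 carries an amino group and a nitroso group, whose nitrogen is N2, and N7 is also bonded to C4, the isopropyl carbon that bears two methyl groups, one of them labelled C5. The steps classed with this one are steps that start from one molecule, taken from a public data set and computed anew; they share one pattern of bonds with it: a carbon-nitrogen bond forms, a carbon-carbon bond breaks, a nitrogen-nitrogen bond breaks and a carbon-nitrogen single bond becomes a double bond. Of a structure only the changing bonds, and which of them have an atom in common, decide on membership; 9 non-hydrogen atoms is the largest member's size.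

What, then, is your starting molecule? It has three nitrogens in a chain: the amino nitrogen, N7 and N2, and N2 has a double bond to oxygen. What else do you see at the reacting atoms? C4 bears one hydrogen and the unlabelled methyl group beside C5 and N7. C5 is a plain methyl carbon, with three hydrogens and its bond to C4. N2 bears N7 and its oxygen.

Which bonds are lost? C4-C5 breaks and N7-N2 breaks. And where do the reacting atoms meet? At the saddle point C4, C5, N2 and N7 form a ring of four atoms.

What comes out? Two molecules. C5-N2 forms in nitrosomethane, where N2 now bears the methyl carbon C5 and its oxygen. C4-N7 rises to a double bond in a hydrazone, where C4 bears a hydrogen and the methyl group, and N7 bears the amino group.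

The two barriers told here count from the minimum at the reactant end of the path; in this class one molecule passes through the saddle point; all at B3LYP-D3(BJ)/def2-SVP in the gas phase, the geometries and harmonic frequencies too. Zero-point energy is what a molecule's vibrations keep at absolute zero; a barrier takes in its change from starting point to saddle point. A correction of -3.5 kcal/mol leads from this step's barrier of 76.0 kcal/mol in electronic energy to 72.5 kcal/mol with zero-point energy. The class is counted over 55 steps: their median correction is -3.0 kcal/mol, and four in five of them fall between -3.9 kcal/mol and -1.9 kcal/mol; the step told here lies inside that range. With only the electronic barrier of a further step in hand: take off 3.0 kcal/mol, keep 1.1 kcal/mol as margin; at least four of five counted steps lay inside. The rule's answer for this step is 73.0 kcal/mol, the calculated barrier 72.5 kcal/mol; they part by 0.5 kcal/mol: inside the margin.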